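Two bonds have to be made in `CC[N+:7](=[CH2:2])[O-:8].C/[CH:3]=[CH:4]/[N+](=O)[O-]>>CC[N:7]1[CH2:2][C@@H:3](C)[C@H:4]([N+](=O)[O-])[O:8]1`: C2-C3 and O8-C4. C2-N7 and C3-C4, both drawn double on the left, each drop to a single bond.

The step drawn here, read from left to right, is a 1,3-dipolar cycloaddition of a nitrone to an alkene.

Take the partners as drawn. In `[CH2:2]=[N+:7]([O-:8])CC`, N7 carries an ethyl group and a formal positive charge, C2 is a methylene end, and O8 bears a formal negative charge. In `C/[CH:3]=[CH:4]/[N+](=O)[O-]`, C3 carries a methyl group and C4 a nitro group, and these two groups are drawn trans across the double bond. The product is `CC[N:7]1[CH2:2][C@@H:3](C)[C@H:4]([N+](=O)[O-])[O:8]1`. There the atoms N7, C2, C3, C4 and O8 make a ring of five atoms. The ethyl group stays on N7, the methyl group on C3 and the nitro group on C4, and the formal charges on N7 and O8 are gone. C2 thus joins the carbon with the methyl group, and O8 joins the carbon with the nitro group. The product is drawn with a defined configuration at C3 and at C4.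

The transition state followed here is endo, with the nitro group as the reference, and its reacting atoms form a ring of five atoms. Two things stay open: the place of that transition state on the path, and the order in which the new bonds change.

For the numbers that come, the level is B3LYP-D3(BJ)/def2-SVP in the gas phase and the energies are given in electronic energy, unless something else is named; a barrier is counted from the complex of the two partners. Throughout, the bond orders are of Wiberg's kind, in the IAO basis.

The bonds to watch are C2-C3 and O8-C4: at 3% of the stretch of the path in which the bonds change the electronic energy at B3LYP-D3(BJ)/def2-SVP in the gas phase is 3.5 kcal/mol above the complex of the two partners, with C2-C3 at 2.67 Å (bond order 0.08), O8-C4 at 2.58 Å (0.06).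

Where does the transition state lie? 43% of the stretch of the path in which the bonds change lies before the transition state.

How high is that point on the path? The calculation finds a barrier of 11.6 kcal/mol in electronic energy above the complex of the two partners at B3LYP-D3(BJ)/def2-SVP in the gas phase. Beside it stands a barrier of 15.9 kcal/mol in electronic energy above the complex of the two partners at ωB97M-V/def2-TZVP//B3LYP-D3(BJ)/def2-SVP in the gas phase.

How far have the two new bonds come at that point? Early or late is judged here by the bond orders: on average the two forming bonds have come 37% of their way at the transition state (early under 40%, late over 60%), which makes it early; the place on the way, in per cent of the stretch, is a second measure.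

Which of the two has come further there? C2-C3 is further along than O8-C4 at the transition state.

Do C2-C3 and O8-C4 change together or one after the other? Along the path O8-C4 lags behind C2-C3. Along the path the bonds change in one stage. In terms of the path, C2-C3 has made half of its change by 42% of the stretch of the path in which the bonds change, and O8-C4 has made half of its change by 70% of that stretch.

Next, look again at C2-C3 and O8-C4: at 75% of the stretch of the path in which the bonds change the electronic energy at B3LYP-D3(BJ)/def2-SVP in the gas phase is 2.0 kcal/mol above the complex of the two partners, with C2-C3 at 1.62 Å (bond order 0.88), O8-C4 at 1.88 Å (0.59).

The path goes on beyond the point at 75% of that stretch: the energy there is still 25.8 kcal/mol above the minimum at the product end of the path. The step has a reaction energy in electronic energy between the minima at the two ends of the path at B3LYP-D3(BJ)/def2-SVP in the gas phase that comes to -23.8 kcal/mol.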